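The two reactants are `C=C=C=C`, a chain of four carbons joined by three cumulated double bonds, and `C[C:7]([NH2:5])=O`, in which the carbonyl carbon C7 carries a methyl group, the carbonyl oxygen and the amino nitrogen N5. In the labelled form `C=C=[C:1]=[CH2:3]`, C3 is a terminal methylene carbon and C1 is its inner neighbour, itself doubly bonded to the next carbon of the chain. The product `C=C=[C:1]([C:7](C)=O)[CH2:3][NH2:5]` keeps an allene unit. C1 now bears the acetyl group, and C3 has become a methylene group that carries the amino group. Reading the two sides against each other gives the list of changes. C7-C1 forms. N5-C3 forms. C7-N5 breaks. C3-C1 drops to a single bond. The four reacting atoms C1, C3, N5 and C7 make up a ring of four atoms at the saddle point, and the product side is one molecule.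

The forecaster reasoned that the amide carbon-nitrogen bond is strengthened by delocalisation of the nitrogen lone pair into the carbonyl group. It reasoned that this conjugation has to be twisted away for the bond to break. The forecaster thought that a four-membered arrangement allows only poor orbital overlap, and it thought that the reactants offer no cheap charge-separated alternative. A costly step was therefore expected. The forecaster argued that the loss of amide delocalisation should come early, so that C7-N5 should stand stretched beyond its amide length with the nitrogen pyramidalised and leaning toward C3. The forecaster judged that the carbonyl carbon would be only weakly electrophilic toward C1, so that C7-C1 should still be the longer of the two distances. From this it expected the cleavage to have advanced further than the carbon-carbon bond formation.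

What does the geometry of the saddle point show? The calculation gives 2.35 Å for C7-C1 and 1.81 Å for N5-C3 and 1.54 Å for C7-N5 at the transition state. For the forming carbon-carbon bond, the forecast of 2.15 Å for C7-C1 came out 0.20 Å too short. For the breaking amide bond, the forecast of 1.95 Å for C7-N5 came out 0.41 Å too long.

How far each bond has come is a matter of bond orders: by bond order is meant the Wiberg bond order in the IAO basis, by charge the IAO charge, at B3LYP-D3(BJ)/def2-SVP on the data set's geometries. On the two new bonds, the calculation finds that the bond order of N5-C3 at the transition state, 0.58, is larger than that of C7-C1, 0.16. Expressed as shares of the change, N5-C3 has made 57% of its change in bond order at the transition state, and C7-C1 has made 18% of its change in bond order. For the breaking bond, C7-N5 has made 31% of its change in bond order. Among these, at the transition state, N5-C3 is further along than C7-C1, and at the transition state, C7-N5 is less advanced than N5-C3. On the pair that the forecaster compared: the blind forecast that C7-N5 would be further along than C7-C1 at the transition state has the numbers leaning in its favour: they put C7-N5 ahead, though not by enough on every measure for a firm call. The bond within the cumulene is seen as C3-C1 with a bond order of 1.28 at the transition state. For the position of the whole picture, on average the three forming and breaking bonds stand at 35% of their change in bond order, and the saddle point is early. Where does the charge sit in the four-membered ring? The calculation gives C7 with a charge of 0.45 e at the transition state and C1 with a charge of -0.29 e.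

The remaining question is how high the saddle point stands. In what follows, energies are given in electronic energy at B3LYP-D3/TZVP in the gas phase, unless something else is named, and a barrier is counted from the separate reactants, each as the data set optimised it on its own. The energies are the RGD1 data set's own, at B3LYP-D3/TZVP; the set assigned the saddle point to this reaction with a trained classifier and reports no path followed from it at a DFT level; bond orders and charges are ours, at B3LYP-D3(BJ)/def2-SVP on the data set's geometries. The calculation gives a 52.7 kcal/mol barrier in electronic energy at B3LYP-D3/TZVP in the gas phase (above the separate reactants, each as the data set optimised it on its own). On the height: the blind forecast of 50.0 kcal/mol for the barrier in electronic energy at B3LYP-D3/TZVP in the gas phase (above the separate reactants, each as the data set optimised it on its own) came out 2.7 kcal/mol too low. Comparing the two sides, the calculation gives a reaction energy of -14.0 kcal/mol in electronic energy at B3LYP-D3/TZVP in the gas phase (between the molecules of the two sides, each as the data set optimised it on its own). For the back reaction the calculation gives a reverse barrier of 66.7 kcal/mol in electronic energy at B3LYP-D3/TZVP in the gas phase (above the product as the data set optimised it on its own).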